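In `C[CH:1]([N:9]=[O:2])[C:8](=O)O` the carbon C1 carries four things: a methyl group, a hydrogen, the nitroso group through N9, and the carboxylic acid group through C8. N9 is doubly bonded to O2 and has no other partner than C1. In the product `C/[CH:1]=[N+:9](\[O-:2])[C:8](=O)O` the acid group sits on nitrogen, N9 bears a formal positive charge and O2 a formal negative one.

Which bonds must change? The labelled reaction `C[CH:1]([N:9]=[O:2])[C:8](=O)O>>C/[CH:1]=[N+:9](\[O-:2])[C:8](=O)O` shows it. C8-N9 forms and C1-C8 breaks, so the acid carbon moves from one neighbour to the next. C1-N9 rises to a double bond, and N9-O2 drops to a single bond. At the transition state C1, C8 and N9 make a ring of three atoms, with O2 standing outside it.

What would one expect from the structures alone? The forecaster reasoned that the lone pair on N9 would lean toward the carbonyl carbon and build the new bond while the old one was still largely intact. It reasoned that the old bond would let go only afterwards, so that the path should run in two stages through a single saddle. The forecaster pictured the bridged arrangement as like neither end, and so the transition state was expected to be central. The forecaster judged the nitroso nitrogen a weak nucleophile and the acid carbon a middling electrophile, and it thought the three-membered bridge costly, so the barrier should be a demanding one.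

Two conventions come before the numbers. For the energies, what follows is electronic energy at B3LYP-D3(BJ)/def2-SVP in the gas phase wherever nothing else is named, with each barrier counted from the minimum at the reactant end of the path. For the bonds, by bond order is meant the Wiberg bond order in the IAO basis.

Where do the atoms stand at the reactant end of the stretch? The things to look at are the gap between the acid carbon and the nitrogen, and the bond that still ties the acid carbon to C1: at 2% of the stretch of the path in which the bonds change the electronic energy at B3LYP-D3(BJ)/def2-SVP in the gas phase is 16.9 kcal/mol above the minimum at the reactant end of the path, with C8-N9 at 2.16 Å (bond order 0.05), C1-C8 at 1.61 Å (0.85).

Next to look at is the same pair of distances at the product end, where the acid carbon has changed its partner: at 99% of that stretch the energy is 25.4 kcal/mol, with C8-N9 at 1.53 Å (bond order 0.79), C1-C8 at 2.20 Å (0.07).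

Where between these two points does the saddle lie? The calculation finds that the transition state comes at 54% of the stretch of the path in which the bonds change. On its position, the blind forecast that the transition state would be central holds: judged by how far the bond changes have come, the transition state is central.

Does the migration have separate phases? As to the shape of the path, the forecast that the path would run in two stages does not hold: the path runs in one stage.

Which of the two bonds to C8 moves ahead of the other? C1-C8 reaches half of its change at 46% of the stretch of the path in which the bonds change, and C8-N9 reaches half of its change at 53% of that stretch. The blind forecast that C8-N9 would change before C1-C8 along the path has the numbers leaning against it: they put C1-C8 ahead, though not by enough on every measure for a firm call.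

How high is the top? The path's own level gives a barrier of 40.9 kcal/mol in electronic energy above the minimum at the reactant end of the path at B3LYP-D3(BJ)/def2-SVP in the gas phase. A single-point energy on the same geometries yields a barrier of 43.5 kcal/mol in electronic energy above the minimum at the reactant end of the path at ωB97M-V/def2-TZVP//B3LYP-D3(BJ)/def2-SVP in the gas phase. Concerning the height, the blind forecast of 42.0 kcal/mol for the barrier in electronic energy above the minimum at the reactant end of the path at B3LYP-D3(BJ)/def2-SVP in the gas phase was 1.1 kcal/mol too high, which counts as a hit.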